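`O=[S:3]1(=O)[CH2:6][CH:8]=[CH:10][CH:4]=[C:1](c2cccc(Cl)c2)[CH2:5]1`

The bonds at issue are C6-S3 and C5-S3: `O=[S:3]1(=O)[CH2:6][CH:8]=[CH:10][CH:4]=[C:1](c2cccc(Cl)c2)[CH2:5]1>>O=[S:3]=O.Clc1cccc([C:1](/[CH:4]=[CH:10]\[CH:8]=[CH2:6])=[CH2:5])c1` draws both of them on the left side and neither of them on the right, and it joins no pair of atoms that stood apart in the reactant.

The step drawn here, read from left to right, is a cheletropic loss of sulfur dioxide from a 2,7-dihydrothiepine 1,1-dioxide to a hexa-1,3,5-triene whose middle double bond is cis along the chain.

What is the reactant? `O=[S:3]1(=O)[CH2:6][CH:8]=[CH:10][CH:4]=[C:1](c2cccc(Cl)c2)[CH2:5]1` is a ring of seven atoms, six carbons and one sulfur, running S3, C6, C8, C10, C4, C1, C5 and back to S3. The sulfur S3 is bonded to the two ring carbons C6 and C5 and bears two doubly bonded oxygens. The ring holds two double bonds, C8-C10 and C4-C1, joined through the single bond C10-C4.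

What sits at the carbons that hold the sulfur? C6 and C5 are both methylene carbons. C6 has C8 as its neighbour, and C8, C10 and C4 bear one hydrogen each. C5 has C1 as its neighbour, and C1 bears a phenyl ring with a chlorine meta to the point of attachment.

What happens to the carbon skeleton? C6-C8, C10-C4 and C1-C5 each rises to a double bond, and C8-C10 and C4-C1 each drops to a single bond.

What comes out? S3 departs with only its two oxygens, as `O=S=O`. The other product, `[CH2:6]=[CH:8]/[CH:10]=[CH:4]\[C:1](=[CH2:5])c1cccc(Cl)c1`, is an open chain with C6 and C5 as its two methylene ends.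

On geometries from B3LYP-D3(BJ)/def2-SVP throughout: electronic energies in the gas phase, with barriers from the reactant at its lowest located minimum. +4.9 kcal/mol: by so much this step's barrier moves from B3LYP-D3(BJ)/def2-SVP, 21.2 kcal/mol, to B3LYP-D3(BJ)/def2-TZVP, 26.1 kcal/mol. Eight of ten of the 109 steps of its class computed alike show a move between +4.3 kcal/mol and +5.3 kcal/mol, with a median of +4.9 kcal/mol: this step lies inside that span. What carries over to a next step computed alike is the barrier at B3LYP-D3(BJ)/def2-SVP plus the class's median, with an allowance of 0.6 kcal/mol, as an estimate of the barrier at B3LYP-D3(BJ)/def2-TZVP: the sum lay that near in eight of ten or more of the steps counted. With nothing added this step's barriers at B3LYP-D3(BJ)/def2-SVP and at B3LYP-D3(BJ)/def2-TZVP lie 4.9 kcal/mol apart; adding the median gives 26.1 kcal/mol and leaves 0.0 kcal/mol: within the allowance. This step is one of the 109 steps counted. B3LYP-D3(BJ)/def2-TZVP puts this step's barrier too low: on the same geometries ωB97M-V/def2-TZVP gives 38.1 kcal/mol.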